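The forecaster had before it only the drawn structures, the list of bonds that change, the level and the medium; no energy, no distance and no bond order from the calculation was available to it. The reactant is `C[Si](C)(C)C[C:9](=[CH2:6])/[CH:8]=[CH:2]\[CH3:5]` and the product is `C[Si](C)(C)C/[C:9]([CH3:6])=[CH:8]/[CH:2]=[CH2:5]`. As drawn, the hydrogen H5 sits on the methyl carbon C5 at one end of a chain of five carbons, and the methylene carbon C6 is the other end. The chain runs from C5 through C2, C8 and C9 to C6, and C9 also carries the trimethylsilylmethyl group. In the step, H5-C5 breaks and H5-C6 forms. C5-C2 rises to a double bond while C2-C8 drops to a single bond. C8-C9 rises to a double bond while C9-C6 drops to a single bond.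

The forecaster reasoned that the hydrogen would bridge the two chain ends in one cyclic passage. It thought that the silyl-bearing substituent on C9 should matter only mildly to the migrating hydrogen. The forecaster argued that H5 leaves and arrives at carbons of like substitution, and it judged the two sides of the reaction to be close in stability. From this it inferred that the hydrogen should lie about midway between C5 and C6, with the breaking bond expected to be marginally the shorter of the two. For the barrier, the forecaster reasoned that open-chain hydrogen shifts of this kind would be demanding. It expected the bringing together of the chain ends to add a further cost in free energy.

The geometry of the saddle point comes before the energies. In the reactant the bond to be given up starts from an H5-C5 distance of 1.10 Å at the reactant end of the path. The optimised saddle point has an H5-C5 distance of 1.44 Å at the transition state. On this breaking bond, the forecast of 1.40 Å for H5-C5 is 0.04 Å shorter than the calculated value and counts as a hit. The other contact of the hydrogen is found with an H5-C6 distance of 1.44 Å. The forecast of 1.42 Å for H5-C6 is 0.02 Å shorter than the calculated value and counts as a hit.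

How far the electronic reorganisation has gone is a separate question from the distances, and it needs a convention: the bond orders are of Wiberg's kind, in the IAO basis and the charges are IAO charges, at B3LYP-D3(BJ)/def2-SVP. For the two bonds to hydrogen the analysis yields a bond order of 0.46 for H5-C5 at the transition state and a bond order of 0.47 for H5-C6. Along the carbon chain it yields a bond order of 1.38 for C5-C2, a bond order of 1.48 for C2-C8 and a bond order of 1.39 for C8-C9, and for the remaining link a bond order of 1.36 for C9-C6. Expressed as progress, the two forming and breaking bonds have made 50% of their change in bond order on average. Regarding the place of the saddle point on the path: the blind forecast that the transition state would be central holds: the saddle point is central.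

The energies remain, and their convention is this: unless something else is named, an energy here is a free energy (harmonic, 1 atm) at PBE0-D3(BJ)/def2-TZVP on geometries from B3LYP-D3(BJ)/def2-SVP in the gas phase, and a barrier is counted from the reactant at its lowest located minimum. The two sides are separated by a reaction energy of -2.4 kcal/mol in free energy (harmonic, 1 atm) between the separate, relaxed molecules of the two sides at PBE0-D3(BJ)/def2-TZVP//B3LYP-D3(BJ)/def2-SVP in the gas phase. The sensitivity to the medium was examined with continuum models, and going from the gas phase to the SMD (solvation model based on density) continuum model of acetonitrile at B3LYP-D3(BJ)/def2-SVP, in electronic energy, moves the barrier, counted from the reactant at its lowest located minimum, by 0.4 kcal/mol, which counts as about the same. The choice of functional and basis was also varied; one of the alternatives gives a barrier in free energy (harmonic, 1 atm) above the reactant at its lowest located minimum at ωB97X-D/def2-SVP//B3LYP-D3(BJ)/def2-SVP in the gas phase that comes to 34.6 kcal/mol. The reference treatment arrives at a barrier in free energy (harmonic, 1 atm) above the reactant at its lowest located minimum at PBE0-D3(BJ)/def2-TZVP//B3LYP-D3(BJ)/def2-SVP in the gas phase that comes to 31.4 kcal/mol. Against that value, the blind forecast of 36.0 kcal/mol for the barrier in free energy (harmonic, 1 atm) above the reactant at its lowest located minimum at PBE0-D3(BJ)/def2-TZVP//B3LYP-D3(BJ)/def2-SVP in the gas phase lies 4.6 kcal/mol over the calculated value.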